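`Cl/[CH:6]=[CH:5]/[CH:1]=[CH2:4].C/[CH:7]=[CH:3]/C#N`

Six carbons make up the ring in which everything happens here: C4, C1, C5 and C6 from the chlorodiene `C=C/C=C/Cl`, and C3 and C7 from the unsaturated nitrile `C/C=C/C#N`. With labels, the whole change is `Cl/[CH:6]=[CH:5]/[CH:1]=[CH2:4].C/[CH:7]=[CH:3]/C#N>>C[C@H:7]1[C@@H:6](Cl)[CH:5]=[CH:1][CH2:4][C@@H:3]1C#N`.

Reading the drawings is simple. C4-C3 forms, joining the methylene end of the diene to the carbon that bears the cyano group. C6-C7 forms, joining the carbon that bears chlorine to the carbon that bears the methyl group. Inside the diene, C4-C1 drops to a single bond, C5-C6 drops to a single bond, and C1-C5 rises to a double bond. In the nitrile partner, C3-C7 drops to a single bond. The product `C[C@H]1[C@@H](Cl)C=CC[C@@H]1C#N` is a cyclohexene with chlorine, methyl and cyano on three neighbouring ring carbons. The located transition state has the exo shape.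

As somebody who wants to use this result, I ask what it costs to bring the two molecules to that saddle point. How high is the barrier? And is that one number, or does it depend on the method that evaluates the same geometries?

A convention comes before any figure: barriers are counted from the separated molecules; unless something else is named they are given in electronic energy, in the gas phase, at ωB97M-V/def2-TZVP//B3LYP-D3(BJ)/def2-SVP.

On those terms the calculation finds a barrier of 20.2 kcal/mol in electronic energy above the separated molecules at ωB97M-V/def2-TZVP//B3LYP-D3(BJ)/def2-SVP in the gas phase.

The structures were optimised with another method, and several methods were then applied to those fixed structures. Side by side, the barrier in electronic energy above the separated molecules in the gas phase, always with the saddle point and the minima on both sides as optimised at B3LYP-D3(BJ)/def2-SVP, comes to 14.0 kcal/mol at B3LYP-D3(BJ)/def2-SVP, 19.3 kcal/mol at M06-2X/def2-TZVP, 12.2 kcal/mol at PBE0-D3(BJ)/def2-SVP, 15.1 kcal/mol at PBE0-D3(BJ)/def2-TZVP and 20.2 kcal/mol at ωB97M-V/def2-TZVP.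

What does each of the others do to the value that the geometry's own method gives? For the first of them, set against B3LYP-D3(BJ)/def2-SVP, M06-2X/def2-TZVP//B3LYP-D3(BJ)/def2-SVP raises the barrier, counted from the separated molecules, by 5.3 kcal/mol, both in electronic energy in the gas phase. With a different functional in the same basis, set against B3LYP-D3(BJ)/def2-SVP, PBE0-D3(BJ)/def2-SVP//B3LYP-D3(BJ)/def2-SVP lowers the barrier, counted from the separated molecules, by 1.8 kcal/mol, both in electronic energy in the gas phase. For that functional in the other basis, set against B3LYP-D3(BJ)/def2-SVP, PBE0-D3(BJ)/def2-TZVP//B3LYP-D3(BJ)/def2-SVP raises the barrier, counted from the separated molecules, by 1.1 kcal/mol, both in electronic energy in the gas phase.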